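What sits on the reacting atoms in `C[SiH2:1][CH2:8]/[CH:6]=[CH:4]/c1ccc(C(F)(F)F)cc1>>C[SiH2:1][C@@H:4](c1ccc(C(F)(F)F)cc1)[CH:6]=[CH2:8]`? On the left, Si1 carries a methyl group and two hydrogens, and its fourth bond goes to the methylene carbon C8. C8 is joined to C6, and C6 is double-bonded to C4. C4 carries a benzene ring with a trifluoromethyl group in the para position. On the right, C4 holds silicon and the same ring, and C8 is a terminal methylene end.

As drawn, from left to right, this step is a 1,3-silyl shift of an allylsilane.

Reading the two sides against each other, Si1-C4 forms and Si1-C8 breaks. C8-C6 rises to a double bond, and C6-C4 drops to a single bond. What has to be known next? How far is silicon from each carbon at the saddle point, and does one bond change ahead of the other?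

The optimised structure has 2.37 Å for Si1-C4 and 2.45 Å for Si1-C8 at the transition state. For comparison, the path opens with Si1-C8 measuring 1.91 Å at the reactant end of the path and closes with Si1-C4 measuring 1.93 Å at the product end of the path.

Distances alone leave the progress of each bond open. For that measure, charges are IAO charges and bond orders are Wiberg bond orders in the IAO basis, at B3LYP-D3(BJ)/def2-SVP. Si1-C4 stands at 26% of its change in bond order at the transition state, and Si1-C8 stands at 80% of its change in bond order. Along the path Si1-C4 lags behind Si1-C8.

Where on the path does this structure lie? The saddle point is central, and the path runs in one stage.

What happens to the charge on silicon as it passes between the two carbons? The reactant structure has a charge of 0.81 e on Si1 at the reactant end of the path, and the saddle structure has a charge of 0.89 e on Si1 at the transition state.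

How high is this point? The level is ωB97M-V/def2-TZVP//B3LYP-D3(BJ)/def2-SVP in the gas phase and the energies are given in electronic energy, unless something else is named; a barrier is counted from the reactant at its lowest located minimum. The calculation gives a 46.3 kcal/mol barrier in electronic energy above the reactant at its lowest located minimum at ωB97M-V/def2-TZVP//B3LYP-D3(BJ)/def2-SVP in the gas phase.

And where does the step end? For the two sides, the computed result is a reaction energy in electronic energy between the separate, relaxed molecules of the two sides at ωB97M-V/def2-TZVP//B3LYP-D3(BJ)/def2-SVP in the gas phase that comes to 4.1 kcal/mol.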